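`O=Cc1cccc([C:5]#[N+:8][S-:3])c1.Cl[C:1]#[CH:2]>>O=Cc1cccc(-[c:5]2[n:8][s:3][cH:2][c:1]2Cl)c1`

`O=Cc1cccc([C:5]#[N+:8][S-:3])c1.Br[C:1]#[CH:2]>>O=Cc1cccc(-[c:5]2[n:8][s:3][cH:2][c:1]2Br)c1`

As drawn, from left to right, either reaction is a 1,3-dipolar cycloaddition of a nitrile sulfide to an alkyne.

One atom separates the two structures: the chloro member carries chlorine on C1 of the alkyne, and the bromo member carries bromine in that same position. The alkynes are `[CH:2]#[C:1]Cl` and `[CH:2]#[C:1]Br`, each with two carbons: C1 bears the halogen and C2 bears a hydrogen. The nitrile sulfide `O=Cc1cccc([C:5]#[N+:8][S-:3])c1` is common to both members. It is a benzene ring with an aldehyde group on one carbon and, meta to that, the chain C5, N8, S3, drawn with a triple bond from C5 to N8, a positive charge on N8 and a negative charge on S3. In both members, C5-C1 forms and S3-C2 forms; no bond is drawn as breaking. The changed halogen therefore sits directly on a reacting atom, one that gains a bond. The aldehyde group lies further off and stays as drawn. Each product, `O=Cc1cccc(-[c:5]2[n:8][s:3][cH:2][c:1]2Cl)c1` and `O=Cc1cccc(-[c:5]2[n:8][s:3][cH:2][c:1]2Br)c1`, is an isothiazole, a five-membered ring of three carbons, one nitrogen and one sulfur. Going round it, the atoms are C5, N8, S3, C2, C1. C5 keeps the benzene ring, C1 keeps the halogen and C2 keeps its hydrogen.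

A gap is called only where it is larger than 1.0 kcal/mol; the zero of both barriers is the separated molecules; every barrier below is an electronic energy at B3LYP-D3(BJ)/def2-SVP; one set of geometries, from the gas phase, serves both media.

The barriers in the gas phase are 8.3 kcal/mol for the chloro member and 7.2 kcal/mol for the bromo member: the bromo member has the lower one, by 1.1 kcal/mol.

The chloro member's barrier stands at 9.4 kcal/mol and the bromo member's at 8.5 kcal/mol in a conductor-like polarizable continuum model of toluene; at 0.9 kcal/mol apart the two are too close to call.

The change from the gas phase to the conductor-like model of toluene moves the chloro member's barrier by +1.1 kcal/mol and the bromo member's by +1.3 kcal/mol; the bromo member's barrier less the chloro member's makes a gap of -1.1 kcal/mol before the change and of -0.9 kcal/mol after, a move of 0.2 kcal/mol.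

Among 312 counted pairs that 247 reactions of the class form, a single barrier moves by a median of 1.2 kcal/mol, the gap of a pair by a median of 0.1 kcal/mol, signs left aside; eight of ten gaps keep within 0.3 kcal/mol; among the 99 pairs with a called gap in the gas phase the order is the same in the conductor-like model of toluene for 91, the other way round for none and too close to call for 8; the count holds this pair too.

For a further pair of this class, what the gap is in the gas phase serves as the estimate in the conductor-like model of toluene, and 0.3 kcal/mol is what eight of ten keep within; the barriers themselves move at least twice as far: 1.2 kcal/mol in the median against 0.1 kcal/mol; how true the continuum model is lies outside these numbers.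

This pair's gap moves by 0.2 kcal/mol, within the 0.3 kcal/mol that eight of ten keep; the pair's order, called in the gas phase, comes too close to call in the conductor-like model of toluene.

How often such an estimate holds was counted on some computed cases of the class; for further cases it may hold less often.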